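`CC(=O)[N-:1]/[N+:5](C)=[N:9]/C.C/[CH:7]=[CH:3]/[N+](=O)[O-]>>CC(=O)[N:1]1[N:5](C)[N:9](C)[C@@H:3]([N+](=O)[O-])[C@@H:7]1C`

`CC(=O)[N-:1]/[N+:5](C)=[N:9]/C.C/[CH:3]=[CH:7]/C>>CC(=O)[N:1]1[N:5](C)[N:9](C)[C@@H:3](C)[C@@H:7]1C`

The pair shown is made of two reactions of a single class: from left to right as drawn, a 1,3-dipolar cycloaddition of an azimine to an alkene each time.

Both reactions share one left-hand partner, an azimine built on a chain of three nitrogens, N1, N5 and N9. An acetyl group stands on N1 and a methyl group on each of N5 and N9. N1 carries the formal negative charge, N5 the formal positive charge, and N9-N5 is drawn as a double bond. Beside the azimine stands an alkene whose double bond joins C3 and C7, with a methyl group on C7. The right-hand side of each reaction is a single molecule, a five-membered ring of N1, N5, N9, C3 and C7. This ring has two bonds that the left-hand side lacks: N9-C3 and N1-C7. N9-N5 drops to a single bond, C3-C7 drops to a single bond, and the formal charges on N1 and N5 are gone. The one group that is changed sits on C3: a nitro group in the nitro member, a methyl group in the methyl member. On both sides of each reaction it is bonded directly to C3, an atom whose bonds change, and in the ring that atom stands between N9 and C7.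

Both reaction energies are defined alike: the difference between the separate, relaxed molecules of the two sides, with the left-hand side subtracted; reaction energies are ranked with their signs, the more negative being the lower, and not ranked at 1.0 kcal/mol or less apart; only the medium changes; the reaction energies stay electronic and at B3LYP-D3(BJ)/def2-SVP; the four numbers rest on the structures optimised in the gas phase.

In the gas phase, -47.9 kcal/mol is computed as the reaction energy of the nitro member, -45.5 kcal/mol as that of the methyl member; the nitro member's reaction energy is the lower of the two, by 2.4 kcal/mol.

Taken in a conductor-like polarizable continuum model of acetonitrile, the reaction energy is -41.0 kcal/mol in the nitro member's case and -40.8 kcal/mol in the methyl member's; neither is named as the lower, since 0.2 kcal/mol is too close to call.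

The methyl member's reaction energy less the nitro member's equals the energy of an exchange on paper, in which the methyl member's reaction runs forwards and the nitro member's backwards.

As the medium changes, the nitro member's reaction energy shifts by +6.9 kcal/mol, the methyl member's by +4.7 kcal/mol; the difference reads +2.4 kcal/mol in the gas phase and +0.2 kcal/mol in the conductor-like model of acetonitrile and so changes by 2.2 kcal/mol.

Within the class (289 counted pairs from 214 reactions), by size, reaction energies shift by 6.1 kcal/mol in the median and differences change by 1.0 kcal/mol; eight in ten differences change by no more than 1.7 kcal/mol; 224 pairs can be ranked in the gas phase, and in the conductor-like model of acetonitrile the ranking is unchanged in 193, reversed in 1 and lost, as too close, in 30; this pair is part of that count.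

In the case of one more pair from this class, carry the difference in the gas phase over unchanged; eight times out of ten the difference in the conductor-like model of acetonitrile lies within 1.7 kcal/mol of that; in 193 of the 224 ranked pairs the lower member stays the same; one reaction energy alone shifts by 6.1 kcal/mol in the median, at least double the 1.0 kcal/mol of a difference; the counts compare one setting with the other and give no verdict on the continuum model.

For this pair the rule is off by 2.2 kcal/mol, a miss outside the 1.7 kcal/mol that covers eight pairs in ten; the nitro member lies lower in the gas phase, while in the conductor-like model of acetonitrile no lower member can be named.

How often such an estimate holds was counted on some computed cases of the class; for further cases it may hold less often.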